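The ring of atoms in which the bonds change can be read off the reaction `COC(=O)[C:5]1=[CH:2][CH:8]=[CH:9]C1.CC(=O)OC[CH:7]=[O:3]>>COC(=O)[C@:5]12C[C@H:9]([CH:8]=[CH:2]1)[C@@H:7](COC(C)=O)[O:3]2`: it has six members, C5, C2, C8, C9, C7 and O3. As drawn, from left to right, this step is a hetero-Diels-Alder reaction of a diene with a heterodienophile. In the first molecule the carbons C5, C2, C8 and C9 make up the diene, and C5 carries the ester group. In the second molecule C7 and O3 are the carbon and oxygen of the aldehyde group, and C7 carries the acetoxymethyl group. Two bonds form, C9-C7 and C5-O3. C8-C2 rises to a double bond, while C9-C8, C2-C5 and C7-O3 each drop to a single bond. The saddle point between these structures is the exo one, with the carbonyl group of the ester on C5 turned s-trans to the C2-C5 double bond.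

How high is the barrier of this step? And what does that phrase mean when one saddle point can be described by several kinds of energy and counted from several starting points?

Throughout, unless something else is named, an energy here is an electronic energy at ωB97M-V/def2-TZVP on geometries from B3LYP-D3(BJ)/def2-SVP in the gas phase and a barrier is counted from the separated molecules. On that footing the step has a barrier of 22.3 kcal/mol at ωB97M-V/def2-TZVP//B3LYP-D3(BJ)/def2-SVP in the gas phase, in electronic energy, above the separated molecules. The bare electronic energy is the foot of a ladder of kinds of energy. The first rung brings in zero-point energy, and the step then shows a barrier of 24.9 kcal/mol at ωB97M-V/def2-TZVP//B3LYP-D3(BJ)/def2-SVP in the gas phase, in electronic energy with zero-point energy, above the separated molecules. Enthalpy comes next, with a barrier of 23.8 kcal/mol at ωB97M-V/def2-TZVP//B3LYP-D3(BJ)/def2-SVP in the gas phase, in enthalpy, above the separated molecules. The free energy follows, with a barrier of 39.3 kcal/mol at ωB97M-V/def2-TZVP//B3LYP-D3(BJ)/def2-SVP in the gas phase, in free energy (harmonic, 1 atm), above the separated molecules. The treatment of the low modes is the next choice, and it yields a barrier of 39.9 kcal/mol at ωB97M-V/def2-TZVP//B3LYP-D3(BJ)/def2-SVP in the gas phase, in free energy (low modes after Grimme, 1 atm), above the separated molecules. For a dissolved species, the standard state of a free energy is the reference concentration at which that species is taken to be present. With the standard state changed, the harmonic treatment gives a barrier of 37.4 kcal/mol at ωB97M-V/def2-TZVP//B3LYP-D3(BJ)/def2-SVP in the gas phase, in free energy (harmonic, 1 M), above the separated molecules, and the treatment of low modes gives a barrier of 38.0 kcal/mol at ωB97M-V/def2-TZVP//B3LYP-D3(BJ)/def2-SVP in the gas phase, in free energy (low modes after Grimme, 1 M), above the separated molecules.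

Each of these numbers has the separated molecules as its zero. The other starting point is the complex that the two molecules form. From there the step has a barrier of 30.1 kcal/mol at ωB97M-V/def2-TZVP//B3LYP-D3(BJ)/def2-SVP in the gas phase, in electronic energy, above the complex of the two partners. In free energy the count from the complex gives a barrier of 34.3 kcal/mol at ωB97M-V/def2-TZVP//B3LYP-D3(BJ)/def2-SVP in the gas phase, in free energy (harmonic, 1 M), above the complex of the two partners. Counted from the complex of the two partners the barrier in electronic energy at B3LYP-D3(BJ)/def2-SVP in the gas phase is 11.6 kcal/mol higher than counted from the separated molecules. One caution: in a basis of this size each partner borrows the other's basis functions once the two are close, which lowers the complex and the transition state by a few kcal/mol against the separated molecules (basis-set superposition).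

Where does the step lead? The path closes with a 6.1 kcal/mol reaction energy at B3LYP-D3(BJ)/def2-SVP in the gas phase, in electronic energy, between the minima at the two ends of the path. The path also has a 0.4 kcal/mol reaction energy at ωB97M-V/def2-TZVP//B3LYP-D3(BJ)/def2-SVP in the gas phase, in electronic energy, between the minima at the two ends of the path.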